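`C[OH:7].[H]/N=[C:2](\C)[CH:9]=C`

The oxygen O7 of `C[OH:7]` bears a methyl group and the hydrogen H7. The carbon C2 of `[H]/N=[C:2](\C)[CH:9]=C` bears a methyl group and an imine nitrogen that carries one hydrogen, and it is bonded to C9, the inner carbon of a vinyl group with a methylene end. Written whole, the step is `C[OH:7].[H]/N=[C:2](\C)[CH:9]=C>>[H]/N=[C:2](\C)[O:7]C.C=[CH2:9]`.

The steps of one class all share one pattern of changing bonds between the same elements; in this step a carbon-hydrogen bond forms, a carbon-oxygen bond forms, a carbon-carbon bond breaks and a hydrogen-oxygen bond breaks; the members are steps that start from two molecules, taken from a public data set and computed anew. In the steps of one class the same bonds change and the same ones share an atom; the members have at most 10 non-hydrogen atoms.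

What are the two molecules? The first is methanol and the second is the imine of methyl vinyl ketone; both are neutral as drawn, and neither holds a ring.

Which bonds change? O7-H7 breaks and C2-C9 breaks, and H7-C9 forms and O7-C2 forms.

How are the reacting atoms linked at the saddle point? O7, H7, C9 and C2 form a ring of four atoms there. In that ring H7 stands between O7 and C9, and O7 and C9 each stand next to C2.

What is new in the products? In `[H]/N=[C:2](\C)[O:7]C`, methyl acetimidate, C2 bears a methoxy group through the new bond O7-C2. In `C=[CH2:9]`, ethene, C9 bears the former H7 through the new bond H7-C9.

The geometries come from B3LYP-D3(BJ)/def2-SVP; the barriers, electronic energies in the gas phase, count from the separated molecules.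

At B3LYP/def2-SVP this step's barrier is 76.8 kcal/mol, at B3LYP-D3(BJ)/def2-SVP 72.3 kcal/mol: a move by -4.5 kcal/mol. In its class, 69 steps computed alike, the same change comes to -4.2 kcal/mol in the median and to between -5.2 kcal/mol and -3.4 kcal/mol in eight of ten: this step lies inside that span. In eight of ten or more of these steps the class's median, added to the barrier at B3LYP/def2-SVP, gave the barrier at B3LYP-D3(BJ)/def2-SVP to within 1.0 kcal/mol: on a next step of the class computed alike allow for that much. Left as it stands, this step's 76.8 kcal/mol at B3LYP/def2-SVP lies 4.5 kcal/mol from its barrier at B3LYP-D3(BJ)/def2-SVP; the class's median added gives a sum of 72.6 kcal/mol, 0.3 kcal/mol away: within the allowance. This step is itself among the 69 steps counted.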